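Bonds to make and bonds to break, named by their atoms: that is where you begin, and you read them off the labels of the reaction, `CC(C)c1ccc([CH2:7][c:2]2[n:1][o:9][c:8](=O)[o:4]2)cc1>>CC(C)c1ccc([CH2:7][N:1]=[C:2]=[O:4])cc1.O=[C:8]=[O:9]`. As drawn, from left to right, this step is a loss of carbon dioxide from a dioxazolone to an isocyanate (the Lossen type).

Start with the left-hand side, the single molecule `CC(C)c1ccc([CH2:7][c:2]2[n:1][o:9][c:8](=O)[o:4]2)cc1`. What is in its five-membered ring? Two carbons, one nitrogen and two oxygens. Walk round the ring and you meet C2, N1, O9, C8 and O4, and then you are back at C2. C8 carries a carbonyl oxygen outside the ring, and that oxygen has no label. C2 carries the one substituent of the ring, the methylene carbon C7. C7 in turn is attached to a benzene ring, and that benzene ring has an isopropyl group para to the methylene group.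

What stands on the right-hand side? Two molecules: the isocyanate `CC(C)c1ccc(CN=C=O)cc1` and carbon dioxide `O=C=O`.

So which bonds change? One bond forms: C7-N1. Three bonds break: C7-C2, N1-O9 and C8-O4. Follow C7 and you see the methylene carbon leave C2 and arrive on N1. N1 and C2 are bonded on both sides of the arrow. The ring opens at N1-O9 and at C8-O4. Two bonds then change in order as drawn: C2-O4 rises to a double bond, and O9-C8 rises to a double bond. Where do the ring atoms go? N1, C2 and O4 end up in the isocyanate, with C7 on N1. C8 and O9 leave as carbon dioxide, together with the unlabelled carbonyl oxygen.

What does this step bear at its reacting atoms? C7 has two hydrogens and the benzene ring, and it keeps all three. C2 has no hydrogen. N1 has no substituent in the reactant, only its ring neighbours C2 and O9. O4 and O9 are ring oxygens. The benzene ring and its isopropyl group appear unchanged on both sides of the arrow.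

A bond's progress is the share made of its change in Wiberg bond order from end to end of the path; the energies, electronic, in the gas phase, at B3LYP-D3(BJ)/def2-SVP, count from the minimum at the reactant end of the path. The barrier comes to 37.2 kcal/mol, the reaction energy to -45.1 kcal/mol. The saddle point in numbers: C7-N1 2.23 Å (bond order 0.13), C7-C2 1.58 Å (bond order 0.80), N1-O9 1.93 Å (bond order 0.35) and C8-O4 2.14 Å (bond order 0.19). The 65 steps of its class, computed alike, have a median of 45% for how far the four forming and breaking bonds have come at the saddle point, and eight of ten lie between 44% and 46%; here it is 45% on the mean: this step lies at that median. Of these steps the half with a reaction energy of -46.0 kcal/mol or under has its saddle points at a median of 45%, the other half at 46%: within a point of each other: in this class the two halves do not part; this step is of the less downhill half. Beside two other classes computed alike, from the most downhill on, each with its median reaction energy and the median of how far the bonds have come at its saddle points: this step's class, 65 steps: -46.0 kcal/mol, 45%; a 4 pi electrocyclic ring closure of a pentadienyl cation, 43 steps: -19.5 kcal/mol, 29%; a [1,7]-sigmatropic hydrogen shift, 67 steps: -3.7 kcal/mol, 49%. A next step of this step's class has one point to allow for around the class's median: eight of ten or more of its steps keep within that.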